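Start with the drawing, and look at the groups around the reacting atoms. Here is the step: `C[C:5](=[S:7])[O:1][c:4]1cccc(-c2ccc([N+](=O)[O-])cc2)c1>>C[C:5]([S:7][c:4]1cccc(-c2ccc([N+](=O)[O-])cc2)c1)=[O:1]`. C5 carries a methyl group, a double bond to S7 and a single bond to O1. O1 in turn sits on C4, a carbon of a benzene ring. That ring bears a second benzene ring at the position meta to C4, and the second ring has a nitro group para to the link between the two rings.

As drawn, from left to right, this step is a 1,3 shift of an aryl group from oxygen to sulfur in O-aryl thiono compounds.

What has to change? C4-S7 forms and C4-O1 breaks. In the same step, O1-C5 rises to a double bond and C5-S7 drops to a single bond. You can follow C4 as it passes from one end of the three-atom unit O1, C5, S7 to the other. So you have three things to ask. What does the transition state look like, how high is the climb, and where does the step end?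

Take the transition state. The optimised structure has lengths of 2.29 Å for C4-S7 and 1.86 Å for C4-O1 at the transition state. Now compare the ends of the path: the reactant has C4-O1 at 1.39 Å at the reactant end of the path, and the product has C4-S7 at 1.78 Å at the product end of the path.

Bond orders are Wiberg bond orders in the IAO basis and charges are IAO charges, at B3LYP-D3(BJ)/def2-SVP. How far has each bond come? C4-S7 stands at 53% of its change in bond order at the transition state, and C4-O1 stands at 55% of its change in bond order. Which of the two has come further? At the transition state, C4-O1 and C4-S7 are about equally far along. What about the bonds around C5? That carbon shows a bond order of 1.49 for O1-C5 at the transition state and a bond order of 1.38 for C5-S7. Where on the path are we, then? The transition state is central, and along the path the bonds change in one stage.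

What does the motion across the saddle point look like? The calculation finds a single imaginary frequency of 572i cm-1. Of the stretching of the two forming and breaking bonds in the imaginary mode, C4-O1 makes up 73%.

How does charge shift between the two atoms that trade C4? The reactant has S7 with a charge of -0.14 e at the reactant end of the path and O1 with a charge of -0.28 e. The saddle point has S7 with a charge of -0.03 e at the transition state and O1 with a charge of -0.35 e.

Now, how high is the climb? What follows is electronic energy at ωB97X-D/def2-SVP on geometries from B3LYP-D3(BJ)/def2-SVP in the gas phase, with each barrier counted from the minimum at the reactant end of the path, wherever nothing else is named. For this step you are looking at a barrier that comes to 45.6 kcal/mol above the minimum at the reactant end of the path, in electronic energy at ωB97X-D/def2-SVP//B3LYP-D3(BJ)/def2-SVP in the gas phase. And where does the step end? The path closes with a -10.2 kcal/mol reaction energy between the minima at the two ends of the path, in electronic energy at ωB97X-D/def2-SVP//B3LYP-D3(BJ)/def2-SVP in the gas phase.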